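What do the drawings fix before any energy is known? In `C=CC[N:3]=[N+:5]=[N-:4]` the allyl group sits on N3, N5 stands in the middle of the azide chain, and N4 is the terminal nitrogen with no group on it. In `Clc1cccc([C:1]#[CH:7])c1` the chlorophenyl ring sits on C1, and C7 carries a hydrogen. Each end of the nitrogen chain has to bond to one carbon of the triple bond, and the two carbons can be paired with the two nitrogens in two ways.

One pairing gives the substituted carbon at substituted nitrogen path, `C=CC[N:3]=[N+:5]=[N-:4].Clc1cccc([C:1]#[CH:7])c1>>C=CC[n:3]1[n:5][n:4][cH:7][c:1]1-c1cccc(Cl)c1`. There N3-C1 and N4-C7 form, and the allyl and chlorophenyl groups end up on neighbouring ring atoms of `C=CCn1nncc1-c1cccc(Cl)c1`. The other pairing gives the substituted carbon at terminal nitrogen path, `C=CC[N:3]=[N+:5]=[N-:4].Clc1cccc([C:1]#[CH:7])c1>>C=CC[n:3]1[n:5][n:4][c:1](-c2cccc(Cl)c2)[cH:7]1`. There N3-C7 and N4-C1 form, and in `C=CC[n:3]1[cH:7][c:1](-c2cccc(Cl)c2)[n:4][n:5]1` the carbon C7 stands between the atoms that bear the two groups. On both paths the reacting atoms form a ring of five atoms at the transition state.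

What can be said from these groups alone? The forecaster reasoned that the stronger interaction should pair N4 with C7, and that this electronic preference would leave C1 to bond to N3. It thought that the allyl and chlorophenyl groups would be brought side by side on that path. The forecaster judged that keeping these two groups apart should slightly outweigh the electronic preference. The forecaster expected that the substituted carbon at terminal nitrogen path would have the lower barrier.

The setting, unless another is named: electronic energy, ωB97M-V/def2-TZVP//B3LYP-D3(BJ)/def2-SVP, the gas phase, with a barrier measured from the separated molecules. On the barriers, the blind forecast that the substituted carbon at terminal nitrogen path would have the lower barrier does not hold: the barrier in electronic energy above the separated molecules at ωB97M-V/def2-TZVP//B3LYP-D3(BJ)/def2-SVP in the gas phase on the substituted carbon at terminal nitrogen path, 19.8 kcal/mol, and that on the substituted carbon at substituted nitrogen path, 18.9 kcal/mol, are about the same.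

How wide is the gap, and can anything be read into it? The barrier in electronic energy above the separated molecules at ωB97M-V/def2-TZVP//B3LYP-D3(BJ)/def2-SVP in the gas phase of the substituted carbon at substituted nitrogen path and that of the substituted carbon at terminal nitrogen path lie 0.9 kcal/mol apart, which counts as about the same. In the calculation, the substituted carbon at substituted nitrogen path and the substituted carbon at terminal nitrogen path lie too close to name a winner.

What, then, can be asked of the two saddle points themselves? For their structures, bond orders are Wiberg bond orders in the IAO basis and charges are IAO charges, at B3LYP-D3(BJ)/def2-SVP. Where on the path do they lie? The transition state is early in both paths. What of the forming bonds within a path? At the transition state of the substituted carbon at terminal nitrogen path, N3-C7 and N4-C1 are about equally far along. Set side by side, the two paths are about the same in the mean share of their change in bond order that the two forming bonds have made, the charge on N3, the charge on N4 and the synchronicity, all at the transition state.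

Which atoms remain to be compared? The two carbons of the former triple bond do. At these carbons the calculation has a charge of -0.01 e on C1 at the transition state of the substituted carbon at substituted nitrogen path and a charge of -0.21 e on C7. The other saddle point has a charge of -0.06 e on C1 at the transition state of the substituted carbon at terminal nitrogen path and a charge of -0.18 e on C7.

And the two products, once the rings are closed? The reaction energy in electronic energy between the separate, relaxed molecules of the two sides at ωB97M-V/def2-TZVP//B3LYP-D3(BJ)/def2-SVP in the gas phase on the substituted carbon at substituted nitrogen path, -75.1 kcal/mol, is higher than that on the substituted carbon at terminal nitrogen path, -76.3 kcal/mol.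

A sceptic has one question left: do the barriers keep their spacing at the level that supplied the geometries? The barrier in electronic energy above the separated molecules at B3LYP-D3(BJ)/def2-SVP in the gas phase on the substituted carbon at substituted nitrogen path, 11.9 kcal/mol, is lower than that on the substituted carbon at terminal nitrogen path, 14.0 kcal/mol.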